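What has to happen to the bonds in `CC(C)(C)[C:6]1=[CH:8][C@@H:7](C)[C:3](=[O:1])[CH2:9]1>>CC(C)(C)[C:6](/[CH:8]=[CH:7]\C)=[CH2:9].[C-:3]#[O+:1]`, and how high is the barrier to it?

Let us take the bonds one at a time. C7-C3 breaks and C9-C3 breaks, and those are the two bonds that disappear outright. No bond forms between atoms that were apart in the reactant. The remaining changes are changes of order: C7-C8 rises to a double bond, C6-C9 rises to a double bond, C8-C6 drops to a single bond, and C3-O1 rises to a triple bond.

Now walk round the reactant. It is a five-membered ring with C3, C9, C6, C8 and C7 in that order. C3 is the ketone carbon and carries O1. C9 is a methylene group between C3 and C6. C6 bears the tert-butyl group and is double-bonded to C8, which carries one hydrogen. C7 links C8 back to C3 and carries a methyl group and one hydrogen; it is the one stereocentre as drawn.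

C3 is bonded to C7 and to C9, so once those two links are gone it leaves with O1 as carbon monoxide. What stays behind is an open chain of four carbons, C9, C6, C8 and C7, and that chain is a diene. C6-C9 is its terminal double bond, with the tert-butyl group still on C6. C7-C8 is its other double bond, with the methyl group still on C7, and as drawn that methyl group and C6 stand cis across it. C8-C6 is the single bond between them. No hydrogen changes its atom, and neither the tert-butyl group nor the methyl group has a bond that changes.

All six changes belong to one step, and the height of that step is what you asked about.

Energies are electronic, at B3LYP-D3(BJ)/def2-SVP; the barrier is counted from the minimum at the reactant end of the path; each number in a solvent rests on single points at the gas-phase geometries and is set against the gas phase; 0.5 kcal/mol or less counts as about the same. For the loss of C3 and O1 from the ring, the calculation finds a barrier of 58.6 kcal/mol in the gas phase. In acetonitrile the conductor-like model raises the barrier by 2.1 kcal/mol and SMD raises it by 3.3 kcal/mol. In toluene the conductor-like model raises the barrier by 1.2 kcal/mol and SMD raises it by 2.5 kcal/mol. In the conductor-like model the barrier comes out 0.9 kcal/mol higher in acetonitrile than in toluene. Charges are IAO charges. The labelled atoms are C3, C6, C7, C8 and C9, the ring atoms of the reactant as drawn, and O1, the ketone oxygen: C7-C3 and C9-C3 break, C7-C8 rises to a double bond, C6-C9 rises to a double bond, C8-C6 drops to a single bond, and C3-O1 rises to a triple bond. Signs aside, the labelled atoms bear 0.40 e less charge at the transition state than at the reactant end of the path. Of every 100 steps computed alike whose labelled atoms bear over 0.10 e less charge, signs aside, at the transition state, acetonitrile in the conductor-like model lowers the barrier in 31, leaves it about the same in 36 and raises it in 33: this step is one of the 33 with the higher barrier; in SMD acetonitrile raises this step's barrier.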